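The forecaster pictured `[C@H]12C(N(c3ccc(CO/[CH:8]=[C:4](\c4cc(c(C)cc4)C)[O:6][CH2:5][CH:2]=[CH2:7])cc3)C([C@H]1CC=CC2)=O)=O>>c1cc(c(C)cc1[C:4](=[O:6])[C@H:8](OCc1ccc(N2C([C@@H]3[C@H](C2=O)CC=CC3)=O)cc1)[CH2:7][CH:2]=[CH2:5])C` as a single concerted shift of bonds. The step is a Claisen shift of an allyl enol ether. In the reactant O6 links C4 to the methylene carbon C5, C5 is bonded to C2, and C2 carries a double bond to the terminal carbon C7. C4 bears the dimethylphenyl ring and a double bond to C8, and C8 bears a benzyl ether oxygen. The benzyl ring carries an imide nitrogen para to its ether methylene. In the product C7-C8 is a new bond and C5-O6 is lost. O6-C4 turns into a double bond and C2-C5 becomes a double bond, while C4-C8 becomes a single bond and C7-C2 drops to a single bond.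

The forecaster judged the benzyl ether tail and the imide ring too remote from the reacting atoms to matter beyond weak effects. The forecaster reasoned that the aryl group on C4 would lower the barrier of the unsubstituted parent. That group was thought to stabilise polarised character at C4 and to weaken the breaking carbon-oxygen bond. The forecaster argued that the two ring methyl groups would help a little by making the ring slightly more electron-rich. The alkoxy group on C8 was thought to offset part of the aryl benefit. The forecaster reasoned that this group would stabilise the enol ether reactant by donation and would lose some of that as C8 became tetrahedral. Folded shapes of the reactant might raise the barrier slightly. For the geometry the forecaster expected bond breaking to run ahead of bond making. Donor groups on the vinyl fragment should push the structure further towards dissociation. The forecaster expected C5-O6 to be stretched at the saddle point and C7-C8 to be long there.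

OrbMol v2 (a neural network potential) produced both geometries and energies. The scale is gas-phase electronic energy, from the path's first minimum. The step has a -23.1 kcal/mol reaction energy between the minima at either end. The computation returns a barrier of 27.3 kcal/mol. The blind guess of 26.0 kcal/mol for the barrier lay 1.3 kcal/mol too low. The barrier is that of one initial conformer.

Attention now turns to the saddle point itself. GFN2-xTB supplied the Wiberg bond orders. Around C4 the transition state shows an O6-C4 bond order of 1.33 at the saddle and a C4-C8 bond order of 1.39. On the allyl carbons the computed structure shows a C2-C5 bond order of 1.35 and a C7-C2 bond order of 1.53. The breaking bond carries a C5-O6 bond order of 0.50, and the forming bond carries a C7-C8 bond order of 0.35. The reactant has C5-O6 of length 1.43 Å at the reactant end of the path, and the saddle point has C5-O6 at 1.83 Å in the transition state. The forecast of 2.02 Å for C5-O6 lay 0.19 Å too long. The product has C7-C8 measuring 1.53 Å at the path's product end, and the saddle point has a C7-C8 distance of 2.16 Å at the saddle point. The forecast of 2.32 Å for C7-C8 ended up 0.16 Å too long. The potential was trained to match ωB97M-V in def2-TZVPD. The energy of the saddle point was lowered by three tenths of a kcal/mol, a correction fitted to DFT on related steps.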